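The bonds to be made and broken are read off `C/[CH:8]=[CH:7]/[CH2:5][O:1]/[CH:3]=[CH:6]/c1cccc(Cl)c1>>C[C@@H:8]([CH:7]=[CH2:5])[C@H:6](c1cccc(Cl)c1)[CH:3]=[O:1]`: C6-C8 forms and O1-C5 breaks. Around them the drawing shifts others: C3-O1 rises to a double bond, C5-C7 rises to a double bond, C6-C3 drops to a single bond and C7-C8 drops to a single bond. C6 carries the chlorophenyl ring, C8 carries the methyl group, and O1 stands between C3 and C5.

What has to be known next is whether one set of bond changes means one path. Both computed paths change the same bonds, and the fork goes by name: one is the boat path, the other the chair path. In each, the reacting atoms O1, C3, C6, C8, C7 and C5 form a ring of six atoms at the transition state. At the saddle point of the boat path those six atoms lie roughly as in the boat form of cyclohexane, and on the chair path roughly as in its chair form. Does the name reach the products? The boat path ends in `[CH2:5]=[CH:7][C@H:8](C)[C@@H:6]([CH:3]=[O:1])c1cccc(Cl)c1` and the chair path in `[CH2:5]=[CH:7][C@@H:8](C)[C@@H:6]([CH:3]=[O:1])c1cccc(Cl)c1`, two drawings with opposite configuration at C8.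

Three things stay open. How long are C6-C8 and O1-C5 at each saddle point? How high is each barrier over the common zero? And does either distance go along with the barrier?

Begin with the boat path, whose saddle point shows 2.52 Å for C6-C8 and 2.09 Å for O1-C5 at the boat transition state. The chair path comes to 2.44 Å for C6-C8 and 2.03 Å for O1-C5 at the chair transition state. A distance is one measure; how far each bond has travelled needs a second one, and for that scale, the bond orders are of Wiberg's kind, in the IAO basis, at B3LYP-D3(BJ)/def2-SVP. Which of the two bonds has come further on each path? At the boat transition state, C6-C8 is less advanced than O1-C5. O1-C5 is further along than C6-C8 at the chair transition state. Do the two paths part company in their shares of change? The two paths are about the same in the share of its change in bond order that C6-C8 has made and the share of its change in bond order that O1-C5 has made, all at the transition state. And where along the path does each saddle point stand? The transition state is central in both paths.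

Geometry leaves the main question open: how high is each saddle point? The zero has to be fixed with care: here the level is ωB97M-V/def2-TZVP//B3LYP-D3(BJ)/def2-SVP in the gas phase, energies are told in electronic energy and a barrier is measured from the reactant at its lowest located minimum, save where something else is named. For the two saddle points, going from the boat path to the chair path lowers the barrier in electronic energy above the reactant at its lowest located minimum at ωB97M-V/def2-TZVP//B3LYP-D3(BJ)/def2-SVP in the gas phase by 3.3 kcal/mol, from 33.7 kcal/mol to 30.4 kcal/mol. What does the gap say about the fork? The chair path is favoured over the boat path, of the paths computed. A sceptic asks for a second pair of barriers, and the calculation has one: the barrier in electronic energy above the reactant at its lowest located minimum at B3LYP-D3(BJ)/def2-SVP in the gas phase on the chair path, 24.4 kcal/mol, is lower than that on the boat path, 26.8 kcal/mol. And the two products? The reaction energy in electronic energy between the reactant and the product, each at its lowest located minimum at ωB97M-V/def2-TZVP//B3LYP-D3(BJ)/def2-SVP in the gas phase on the boat path, -13.7 kcal/mol, and that on the chair path, -13.5 kcal/mol, are about the same.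

That leaves the saddle points themselves, set side by side. For the forming bond, C6-C8 at the boat transition state, 2.52 Å, is longer than that bond at the chair transition state, 2.44 Å. For the breaking bond, O1-C5 at the chair transition state, 2.03 Å, is shorter than that bond at the boat transition state, 2.09 Å. Does the C6-C8 distance at the transition state go along with the barrier in this pair?

In this pair the lower barrier in electronic energy above the reactant at its lowest located minimum at ωB97M-V/def2-TZVP//B3LYP-D3(BJ)/def2-SVP in the gas phase goes with the shorter C6-C8 distance at the transition state.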